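The forecaster could see the two drawn structures, the list of bonds that change, and the method that would be applied. It could see no energy, no distance and no bond order from the calculation itself.

What the drawings show is plain enough. The starting material `[N:3]#[C:5][c:7]1c[nH][n:2][n:9]1` is a five-membered ring with three nitrogens, and a cyano group hangs on ring carbon C7 through C5. In `[C-:5]#[N+:3][N+:9]1=[C:7]=CN[N-:2]1` the same two-atom unit sits on the neighbouring ring nitrogen N9, now attached through N3, with C5 as the free terminal atom. C5-C7 breaks and N3-N9 forms. The atoms C7, C5, N3 and N9 make up a ring of four at the transition state. The product as drawn carries formal positive charges on N9 and N3 and formal negative charges on C5 and N2, and C7 has a double bond on either side within the ring.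

The forecaster reasoned that a stable ring with a firmly held cyano group would be traded for a charged product with cumulated double bonds in a small ring. It reasoned that the cyano unit would be held there through a weak nitrogen-nitrogen link. The forecaster also thought that the cyano unit would resist bending and would have to slide sideways across the ring bond. From all this it expected a step strongly uphill, with a barrier well beyond that of ordinary shifts of a group around a ring. The forecaster argued that the weak bonding of the product could not pay back the cost any sooner, so it expected a late transition state. The old carbon-carbon bond should then be largely gone at that point, and the new nitrogen-nitrogen bond should be substantially formed but still stretched.

Now to the geometry that the calculation gives. The cyano group starts with a C5-C7 distance of 1.42 Å at the reactant end of the path. The saddle point shows lengths of 1.46 Å for N3-N9 and 1.77 Å for C5-C7 at the transition state, and the new bond ends with an N3-N9 distance of 1.33 Å at the product end of the path. The saddle point has a single imaginary frequency of 290i cm-1, and within that motion C5-C7 makes up 77% of the stretching of the two forming and breaking bonds in the imaginary mode.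

How far has each bond come? A note on the measures: the bond orders are of Wiberg's kind, in the IAO basis and the charges are IAO charges, at B3LYP-D3(BJ)/def2-SVP. The calculation finds that N3-N9 has made 88% of its change in bond order at the transition state, while C5-C7 has made 24% of its change in bond order. On the sequence, along the path C5-C7 lags behind N3-N9, and the path has a single stage. By the same measure, on average the two forming and breaking bonds stand at 56% of their change in bond order at the transition state. The charges tell where the electrons go: the calculation gives N9 with a charge of -0.16 e at the reactant end of the path and then N9 with a charge of 0.17 e at the transition state. For the terminal atom it gives C5 with a charge of 0.13 e at the reactant end of the path and then C5 with a charge of -0.12 e at the transition state.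

Next the energies, with their convention: the level is ωB97M-V/def2-TZVP//B3LYP-D3(BJ)/def2-SVP in the gas phase and the energies are given in electronic energy, unless something else is named; a barrier is counted from the minimum at the reactant end of the path. The calculation gives a barrier of 125.2 kcal/mol in electronic energy above the minimum at the reactant end of the path at ωB97M-V/def2-TZVP//B3LYP-D3(BJ)/def2-SVP in the gas phase. For the whole step it gives a reaction energy of 96.8 kcal/mol in electronic energy between the minima at the two ends of the path at ωB97M-V/def2-TZVP//B3LYP-D3(BJ)/def2-SVP in the gas phase.

That leaves the guesses, one at a time. On the height of the climb, the blind forecast of 78.0 kcal/mol for the barrier in electronic energy above the minimum at the reactant end of the path at ωB97M-V/def2-TZVP//B3LYP-D3(BJ)/def2-SVP in the gas phase came out 47.2 kcal/mol too low. On the forming bond, the blind forecast of 1.75 Å for N3-N9 at the transition state came out 0.29 Å too long. On the breaking bond, the forecast of 2.05 Å for C5-C7 came out 0.28 Å too long. On the place of the saddle point along the path, the blind forecast that the transition state would be late does not hold: this is a central transition state.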